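For `CC(=O)N(C)c1cccc(-[n:9]2[n:4][n:3][c:6](C)[n:1]2)c1>>CC(=O)N(C)c1cccc([N-:9][N+:1]#[C:6]C)c1.[N:4]#[N:3]`, what has to happen at the bonds C6-N3, N9-N4, C6-N1 and N4-N3?

The step drawn here, read from left to right, is a loss of dinitrogen from a 2,5-disubstituted tetrazole to a nitrile imine.

Two bonds have to break, and both are ring bonds: C6-N3 and N9-N4. The other two labelled bonds stay in place and gain order. The reactant holds a five-membered ring of four nitrogen atoms and one carbon atom, running N9, N4, N3, C6, N1 and back to N9. Written with localized bonds, this ring has a double bond at C6-N1, another at N4-N3, and single bonds everywhere else. N9 is the ring nitrogen that bears the aryl group, a benzene ring joined to N9 through one of its carbons. C6 is the one carbon of the ring and bears a methyl group. N1, N3 and N4 carry no substituent. The benzene ring has one further substituent, in the meta position to N9: an amide nitrogen that bears a methyl group and an acetyl group. The amide group, the benzene ring and the methyl group on C6 stay as drawn, and N1 stays bonded to N9.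

With C6-N3 and N9-N4 broken, the five-membered ring is gone and N3 and N4 leave as dinitrogen, a separate molecule in which N4-N3 rises to a triple bond. The other product, `C[C:6]#[N+:1][N-:9]c1cccc(N(C)C(C)=O)c1`, is an open chain in which C6-N1 rises to a triple bond. There C6 bears its methyl group, N1 bears a formal positive charge, and N9 bears the aryl group and a formal negative charge.

B3LYP-D3(BJ)/def2-SVP for energies, geometries and harmonic frequencies alike, an ideal gas at 298.15 K and 1 atm; in this class one molecule passes through the saddle point, and barriers count from the minimum at the reactant end of the path. Added here are the changes in zero-point energy and thermal enthalpy and the entropy term, which is minus the temperature times the change in entropy. In electronic energy 38.3 kcal/mol, in free energy 34.3 kcal/mol: this reaction's correction comes to -4.0 kcal/mol. The entropy term alone comes to -1.0 kcal/mol: a single molecule keeps its translation and nearly all its rotation on the way to the saddle point. Four in five of 56 counted reactions of the class show a correction from -4.9 kcal/mol to -3.9 kcal/mol, median -4.3 kcal/mol; here it lies inside that range. A margin of 0.6 kcal/mol around the electronic barrier less 4.3 kcal/mol took in at least four in five of these reactions: keep it for a further reaction. What the median correction gives here, 34.0 kcal/mol, misses the computed 34.3 kcal/mol by 0.3 kcal/mol: inside the margin.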